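The forecaster could see the two drawn structures, the list of bonds that change, and the question asked; it could see no energy, no distance and no bond order. The reactant `C1[O:2][C:4]1([CH:7]=[O:6])[CH:3]=[O:1]` is an epoxide whose quaternary carbon C4 carries two aldehyde groups. The product `C1[O:2][C@@H:3]2[O:1][C@H:7]3[O:6][C@:4]132` is a cage in which C4 is shared by three rings. On paper, C4-O2 breaks, while C3-O2 forms, O1-C7 forms and C4-O6 forms. The reacting atoms make up a ring of six.

The forecaster reasoned that both aldehyde groups are attached directly to C4 and should therefore be placed to take part in a single event. It reasoned that the exchange of two carbonyl double bonds for single carbon-oxygen bonds should be roughly cancelled by the cost of the small fused rings. The forecaster expected the stretching of one ring bond and the organising of three new bonds in a compact geometry to be costly, and the barrier was guessed on that ground. Since the step was not expected to release much energy, the forecaster concluded that the transition state should lie late. The forecaster thought that C3-O2 would relay the opening of the epoxide and should be the most advanced of the new bonds. It thought that C4-O6 would still be somewhat longer at that point.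

Geometry comes before energy. At the saddle point the calculation gives lengths of 1.80 Å for C3-O2 and 1.82 Å for O1-C7 and 1.77 Å for C4-O6 and 1.91 Å for C4-O2 at the transition state. For reference, the calculation gives a C3-O2 distance of 1.44 Å at the product end of the path and a C4-O6 distance of 1.41 Å. A word on definitions is needed for the electronic description: by bond order is meant the Wiberg bond order in the IAO basis, by charge the IAO charge, at B3LYP-D3(BJ)/def2-SVP. By that measure the calculation gives a C3-O2 bond order of 0.49 at the transition state and a C4-O6 bond order of 0.55, beside a C4-O2 bond order of 0.24. On these bond orders, the guess that C3-O2 would be the most advanced of the new bonds does not hold: C4-O6 is slightly ahead of it. As for the epoxide bond, C4-O2 has made 77% of its change in bond order, and at the transition state, C4-O2 is further along than C3-O2. Over the whole set, the four forming and breaking bonds have made 59% of their change in bond order on average at the transition state. The calculation also finds that the path has a single stage, with a synchronicity of 0.89 at the transition state.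

The energies need their convention: what follows is electronic energy at M06-2X/def2-TZVP on geometries from B3LYP-D3(BJ)/def2-SVP in the gas phase wherever nothing else is named, with each barrier counted from the minimum at the reactant end of the path. The calculation gives a barrier of 87.6 kcal/mol in electronic energy above the minimum at the reactant end of the path at M06-2X/def2-TZVP//B3LYP-D3(BJ)/def2-SVP in the gas phase. For the cage relative to the epoxide it gives a reaction energy of 51.5 kcal/mol in electronic energy between the minima at the two ends of the path at M06-2X/def2-TZVP//B3LYP-D3(BJ)/def2-SVP in the gas phase. At this level the step is more uphill than the forecaster's guess of a rough cancellation implied.

The guesses can now be taken one by one. On the height of the climb, the blind forecast of 50.0 kcal/mol for the barrier in electronic energy above the minimum at the reactant end of the path at M06-2X/def2-TZVP//B3LYP-D3(BJ)/def2-SVP in the gas phase came out 37.6 kcal/mol too low. On the place of the saddle point along the path, the blind forecast that the transition state would be late does not hold: the transition state is central. On the bond from the epoxide oxygen to the aldehyde carbon, the blind forecast of 1.75 Å for C3-O2 at the transition state came out 0.05 Å too short, which counts as a hit. On the bond that closes the new three-membered ring, the forecast of 1.95 Å for C4-O6 came out 0.18 Å too long.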